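`COC(=O)C[C:6]#[N+:4][S-:3].c1ccc([C:9]#[CH:8])nc1>>COC(=O)C[c:6]1[n:4][s:3][c:9](-c2ccccn2)[cH:8]1`

`CCC[C:6]#[N+:4][S-:3].c1ccc([C:9]#[CH:8])nc1>>CCC[c:6]1[n:4][s:3][c:9](-c2ccccn2)[cH:8]1`

Taken from left to right as drawn, the one reaction is a 1,3-dipolar cycloaddition of a nitrile sulfide to an alkyne and so is the other.

The (methoxycarbonyl)methyl member and the propyl member have the same alkyne on the left-hand side: a pyridine ring carrying an ethynyl group on the ring carbon next to its ring nitrogen, with C9 attached to the pyridine ring and C8 as the terminal carbon bearing hydrogen. Beside the alkyne, each member has a nitrile sulfide, in which C6 is triply bonded to a positively charged N4 and N4 is bonded to a negatively charged S3. The right-hand side of each member is one molecule, an isothiazole, whose ring has five members. That ring runs from C6 through N4, S3, C9 and C8 and back to C6. Its two new bonds are C6-C8 and S3-C9. No link between two atoms is gone: C6-N4 and C8-C9, each drawn triple on the left-hand side, stand as ring bonds on the right-hand side, and the formal charges on N4 and S3 are gone. The one changed group sits on C6, an atom whose bonds change, on both sides of each reaction: on the nitrile carbon at the left, and on the ring carbon between N4 and C8 at the right. In the (methoxycarbonyl)methyl member it is a methylene carbon bearing a methyl ester, so the methylene carbon separates the ester carbon from C6. In the propyl member it is an unbranched chain of three carbons.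

At neither level is a structure relaxed again: reactants and products stand as optimised at B3LYP-D3(BJ)/def2-SVP; two reaction energies within 1.0 kcal/mol of each other are too close to call; otherwise the more negative one is named as the lower; one definition serves both members: right-hand side less left-hand side, taken between the separate, relaxed molecules of the two sides; what is compared throughout is the electronic reaction energy in the gas phase. At B3LYP-D3(BJ)/def2-SVP the reaction energy of the (methoxycarbonyl)methyl member is -88.6 kcal/mol and that of the propyl member -84.4 kcal/mol; the two differ by 4.2 kcal/mol, with the (methoxycarbonyl)methyl member the lower. The (methoxycarbonyl)methyl member's reaction energy at B3LYP-D3(BJ)/def2-TZVP amounts to -85.1 kcal/mol, the propyl member's to -80.8 kcal/mol; the (methoxycarbonyl)methyl member's reaction energy is the lower of the two, by 4.3 kcal/mol. The propyl member's reaction energy less the (methoxycarbonyl)methyl member's equals the energy of an exchange on paper, in which the propyl member's reaction runs forwards and the (methoxycarbonyl)methyl member's backwards. On going from B3LYP-D3(BJ)/def2-SVP to B3LYP-D3(BJ)/def2-TZVP the reaction energy of the (methoxycarbonyl)methyl member shifts by +3.5 kcal/mol, the one of the propyl member by +3.6 kcal/mol: the difference goes from +4.2 kcal/mol to +4.3 kcal/mol, a change of 0.1 kcal/mol. In this class, where 363 pairs of 281 reactions are counted, the median sizes are 2.7 kcal/mol for the shift of a reaction energy and 0.3 kcal/mol for the change of a difference; in eight pairs out of ten the change stays at 0.7 kcal/mol or less; ranking is possible at B3LYP-D3(BJ)/def2-SVP for 186 pairs: at B3LYP-D3(BJ)/def2-TZVP the ranking comes out the same in 179, opposite in none, too close to call in 7; this pair was itself counted. Looking ahead to the next pair of this class, the difference at B3LYP-D3(BJ)/def2-SVP serves as the estimate at B3LYP-D3(BJ)/def2-TZVP, to within 0.7 kcal/mol eight times out of ten; of the 186 ranked pairs the ranking survives in 179; for a single reaction energy the median shift is 2.7 kcal/mol, two times the difference's 0.3 kcal/mol or more; what is measured is the change of level, not the error of either level. The rule, applied to this pair, misses by 0.1 kcal/mol, within the 0.7 kcal/mol allowed; and the (methoxycarbonyl)methyl member keeps the lower reaction energy from B3LYP-D3(BJ)/def2-SVP to B3LYP-D3(BJ)/def2-TZVP.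

How often such an estimate holds was counted on some computed cases of the class; for further cases it may hold less often.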